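The first thought on seeing `COC[C:8]1=[CH:4][C:9](=O)[C@H:7]1Cl>>COC/[C:8]([CH:4]=[C:9]=O)=[CH:7]\Cl` goes to the four-membered ring on the left, which is gone on the right. That ring is made of C7, C8, C4 and C9. C9 carries the carbonyl oxygen, C7 carries the chlorine and its hydrogen, and C8 carries the methoxymethyl group. One bond breaks, C9-C7, and none forms. C9-C4 rises to a double bond. C8-C7 rises to a double bond. C4-C8 drops to a single bond. Read on the right, C9 ends as the ketene carbon, bonded to the oxygen and to C4, while C7 ends as a chlorine-bearing alkene carbon joined to C8.

As drawn, from left to right, this step is an electrocyclic ring opening of a cyclobutenone to a vinylketene.

The forecaster reasoned that release from the four-membered ring would drive the opening. It expected the ketene end to be somewhat high in energy, so the two effects should roughly balance. The forecaster thought that the chlorine on C7 would rotate outward from the developing ketene and that this motion would lower the barrier. It judged the methoxymethyl group a spectator that should change the barrier only slightly. The forecaster pictured a breaking bond clearly stretched at the transition state, with the new conjugated system only partly formed. The forecaster concluded that these points fixed a figure for the barrier, a figure for the stretched C9-C7 and a central transition state.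

The energies come next. The level is PBE0-D3(BJ)/def2-TZVP//B3LYP-D3(BJ)/def2-SVP in the gas phase and the energies are given in electronic energy, unless something else is named; a barrier is counted from the minimum at the reactant end of the path. The opening comes with a 0.7 kcal/mol reaction energy in electronic energy between the minima at the two ends of the path at PBE0-D3(BJ)/def2-TZVP//B3LYP-D3(BJ)/def2-SVP in the gas phase. On the geometries optimised at B3LYP-D3(BJ)/def2-SVP, the saddle point's and those of the minima on both sides, the barrier in electronic energy above the minimum at the reactant end of the path in the gas phase comes to 21.9 kcal/mol at B3LYP-D3(BJ)/def2-SVP, 23.3 kcal/mol at B3LYP/6-31G(d), 26.6 kcal/mol at ωB97X-D/6-311+G(d,p), 25.8 kcal/mol at ωB97X-D/def2-TZVP and 23.7 kcal/mol at PBE0-D3(BJ)/def2-TZVP. The blind forecast of 27.0 kcal/mol for the barrier in electronic energy above the minimum at the reactant end of the path at PBE0-D3(BJ)/def2-TZVP//B3LYP-D3(BJ)/def2-SVP in the gas phase lies 3.3 kcal/mol over the calculated value.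

The next question is what a surrounding continuum does to that climb. Going from the gas phase to the SMD (solvation model based on density) continuum model of toluene at B3LYP-D3(BJ)/def2-SVP, in electronic energy, raises the barrier, counted from the reactant at its lowest located minimum, by 1.8 kcal/mol. Going from the gas phase to the SMD (solvation model based on density) continuum model of acetonitrile at B3LYP-D3(BJ)/def2-SVP, in electronic energy, raises the barrier, counted from the reactant at its lowest located minimum, by 2.8 kcal/mol.

The geometry of the path remains to be described, beginning with its overall course. Along the path the bonds change in one stage. The saddle point on that path has a single imaginary frequency of 553i cm-1. The closed ring at its minimum has a C9-C7 distance of 1.57 Å at the reactant end of the path. The optimised saddle point has a C9-C7 distance of 2.11 Å at the transition state. For this distance, the forecast of 2.12 Å for C9-C7 is 0.01 Å longer than the calculated value and counts as a hit.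

The bonds themselves are the remaining matter. Charges are IAO charges and bond orders are Wiberg bond orders in the IAO basis, at B3LYP-D3(BJ)/def2-SVP. The same structure has a bond order of 0.41 for C9-C7 at the transition state. Along the carbon chain that remains, the saddle point has a bond order of 1.33 for C9-C4, a bond order of 1.30 for C8-C7 and a bond order of 1.39 for C4-C8.

The charges belong to the two carbons that part company. C7 carries -0.15 e on C7 at the reactant end of the path, paired with -0.25 e on C7 at the transition state. C9 carries 0.37 e on C9 at the reactant end of the path, paired with 0.40 e on C9 at the transition state.

What is left is the place of the saddle point along the path. C9-C7 stands at 58% of its change in bond order. The blind forecast that the transition state would be central holds: the transition state is central.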